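What has to be known first is what the drawing holds: `C[C@H:9]([CH3:4])[S@:5](c1ccc(OC(F)(F)F)cc1)=[O:8]>>C[CH:9]=[CH2:4].FC(F)(F)Oc1ccc([S:5][OH:8])cc1`. C9 is a secondary carbon that carries a methyl group, C4 and S5. C4 is a second methyl group, with H4 on it. S5 carries O8 and an aryl ring with a trifluoromethoxy group. As drawn, from left to right, this step is a sulfoxide syn elimination. H4-O8 forms, H4-C4 and C9-S5 break, and C4-C9 rises to a double bond.

What should all this cost? The forecaster reasoned that C9 would stabilize the partial positive charge developing as C9-S5 lengthened. It reasoned that the electron-poor ring would weaken that bond and make O8 less basic, and that these two effects should largely cancel. The forecaster judged that the polar sulfur-oxygen bond and a reasonably stable sulfenic acid should put the barrier below that of a comparable hydrocarbon reaction. For the balance of bonds, the forecaster reasoned that a carbon-sulfur bond and a carbon-hydrogen bond would be traded for a carbon-carbon pi bond and an oxygen-hydrogen bond. It argued that the sulfur-oxygen double bond would degrade to a single bond, and that these losses would not quite be compensated. The forecaster concluded that the products should lie above the reactant.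

Which barrier is meant, though? Unless something else is named, an energy here is an electronic energy at ωB97M-V/def2-TZVP on geometries from B3LYP-D3(BJ)/def2-SVP in the gas phase, and a barrier is counted from the reactant at its lowest located minimum. On that footing the calculation arrives at a 34.9 kcal/mol barrier in electronic energy above the reactant at its lowest located minimum at ωB97M-V/def2-TZVP//B3LYP-D3(BJ)/def2-SVP in the gas phase. The blind forecast of 28.0 kcal/mol for the barrier in electronic energy above the reactant at its lowest located minimum at ωB97M-V/def2-TZVP//B3LYP-D3(BJ)/def2-SVP in the gas phase was 6.9 kcal/mol too low.

Does the figure depend on the kind of energy? With zero-point energy included, the step shows a 31.2 kcal/mol barrier in electronic energy with zero-point energy above the reactant at its lowest located minimum at ωB97M-V/def2-TZVP//B3LYP-D3(BJ)/def2-SVP in the gas phase. As an enthalpy, the climb comes out as a 31.0 kcal/mol barrier in enthalpy above the reactant at its lowest located minimum at ωB97M-V/def2-TZVP//B3LYP-D3(BJ)/def2-SVP in the gas phase. Free energy gives a 31.9 kcal/mol barrier in free energy (harmonic, 1 atm) above the reactant at its lowest located minimum at ωB97M-V/def2-TZVP//B3LYP-D3(BJ)/def2-SVP in the gas phase, and the other standard state gives a 31.9 kcal/mol barrier in free energy (harmonic, 1 M) above the reactant at its lowest located minimum at ωB97M-V/def2-TZVP//B3LYP-D3(BJ)/def2-SVP in the gas phase. The treatment of low modes after Grimme gives each vibration an entropy between that of a harmonic oscillator and that of a free rotor, the softer the vibration the closer to the rotor, while zero-point energy and enthalpy stay harmonic. That treatment yields a 31.6 kcal/mol barrier in free energy (low modes after Grimme, 1 atm) above the reactant at its lowest located minimum at ωB97M-V/def2-TZVP//B3LYP-D3(BJ)/def2-SVP in the gas phase. At its other standard state it yields a 31.6 kcal/mol barrier in free energy (low modes after Grimme, 1 M) above the reactant at its lowest located minimum at ωB97M-V/def2-TZVP//B3LYP-D3(BJ)/def2-SVP in the gas phase.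

And the level of theory? Keeping the structures of the saddle point and of the minima on both sides as B3LYP-D3(BJ)/def2-SVP gave them, the barrier in electronic energy above the reactant at its lowest located minimum in the gas phase is 22.3 kcal/mol at B3LYP-D3(BJ)/def2-SVP, 26.7 kcal/mol at B3LYP-D3(BJ)/6-31G(d), 30.1 kcal/mol at ωB97X-D/6-311+G(d,p), 27.6 kcal/mol at ωB97X-D/def2-SVP and 34.9 kcal/mol at ωB97M-V/def2-TZVP. Taking the geometry's own level as the reference, in electronic energy in the gas phase, the change from B3LYP-D3(BJ)/def2-SVP to B3LYP-D3(BJ)/6-31G(d)//B3LYP-D3(BJ)/def2-SVP raises the barrier, counted from the reactant at its lowest located minimum, by 4.4 kcal/mol. Next, in electronic energy in the gas phase, the change from B3LYP-D3(BJ)/def2-SVP to ωB97X-D/def2-SVP//B3LYP-D3(BJ)/def2-SVP raises the barrier, counted from the reactant at its lowest located minimum, by 5.3 kcal/mol, and then in electronic energy in the gas phase, the change from B3LYP-D3(BJ)/def2-SVP to ωB97X-D/6-311+G(d,p)//B3LYP-D3(BJ)/def2-SVP raises the barrier, counted from the reactant at its lowest located minimum, by 7.8 kcal/mol.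

Solvent comes last. Going from the gas phase to a conductor-like polarizable continuum model of acetonitrile at B3LYP-D3(BJ)/def2-SVP, in electronic energy, raises the barrier, counted from the reactant at its lowest located minimum, by 2.1 kcal/mol, and going from the gas phase to the SMD (solvation model based on density) continuum model of acetonitrile at B3LYP-D3(BJ)/def2-SVP, in electronic energy, raises the barrier, counted from the reactant at its lowest located minimum, by 1.1 kcal/mol. With the other solvent, going from the gas phase to a conductor-like polarizable continuum model of toluene at B3LYP-D3(BJ)/def2-SVP, in electronic energy, raises the barrier, counted from the reactant at its lowest located minimum, by 1.1 kcal/mol, and going from the gas phase to the SMD (solvation model based on density) continuum model of toluene at B3LYP-D3(BJ)/def2-SVP, in electronic energy, moves the barrier, counted from the reactant at its lowest located minimum, by 0.3 kcal/mol, which counts as about the same.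

Where does the step lead? The path has a 12.5 kcal/mol reaction energy in electronic energy between the minima at the two ends of the path at ωB97M-V/def2-TZVP//B3LYP-D3(BJ)/def2-SVP in the gas phase. It also shows a 3.8 kcal/mol reaction energy in electronic energy between the minima at the two ends of the path at B3LYP-D3(BJ)/def2-SVP in the gas phase. The step has a 19.5 kcal/mol reaction energy in electronic energy between the separate, relaxed molecules of the two sides at ωB97M-V/def2-TZVP//B3LYP-D3(BJ)/def2-SVP in the gas phase. The blind forecast of 6.0 kcal/mol for the reaction energy in electronic energy between the separate, relaxed molecules of the two sides at ωB97M-V/def2-TZVP//B3LYP-D3(BJ)/def2-SVP in the gas phase was 13.5 kcal/mol too low.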